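`COC(=O)[CH:5]=[N+:7]=[N-:4].CC(C)(C)[C:9]#[C:1]C`

The ring in which the bonds change at the saddle point holds five atoms: C5, N7, N4, C9 and C1. They belong to the reaction `COC(=O)[CH:5]=[N+:7]=[N-:4].CC(C)(C)[C:9]#[C:1]C>>COC(=O)[C@H:5]1[N:7]=[N:4][C:9](C(C)(C)C)=[C:1]1C`. As drawn, from left to right, this step is a 1,3-dipolar cycloaddition of a diazo compound to an alkyne.

On the left, C5 is the diazo carbon: it carries the ester group and one hydrogen and is bonded to N7, and N7 is bonded to the terminal N4. In the alkyne, C9 bears the tert-butyl group and C1 bears the methyl group. Two bonds form, C5-C1 and N4-C9, and they close a ring. C5-N7 drops to a single bond. In the drawn product, C1-C9 is a double bond, and N7 and N4 stand in the ring between C5 and C9.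

This case concerns one saddle point, seen at several levels. The saddle point and the minima on both sides were optimised at B3LYP-D3(BJ)/def2-SVP, and each further level is a single point on those geometries. What does going from that level to each of the others do to the barrier? How high does the barrier stand at each level, and what reaction energy goes with it? What follows is electronic energy at B3LYP-D3(BJ)/def2-SVP in the gas phase, with each barrier counted from the complex of the two partners, wherever nothing else is named.

Begin with the shifts. First, set against B3LYP-D3(BJ)/def2-SVP, B3LYP/6-31G(d)//B3LYP-D3(BJ)/def2-SVP moves the barrier, counted from the complex of the two partners, by 0.4 kcal/mol: the two values count as about the same; both barriers are in electronic energy in the gas phase. Dispersion has a term of its own: at B3LYP-D3(BJ)/def2-SVP, in electronic energy, the D3(BJ) dispersion term lowers the barrier, counted from the complex of the two partners, by 2.2 kcal/mol. Three further levels remain. In the first of them, set against B3LYP-D3(BJ)/def2-SVP, M06-2X/6-31G(d)//B3LYP-D3(BJ)/def2-SVP moves the barrier, counted from the complex of the two partners, by 1.0 kcal/mol: the two values count as about the same; both barriers are in electronic energy in the gas phase. In the second, set against B3LYP-D3(BJ)/def2-SVP, PBE0-D3(BJ)/def2-TZVP//B3LYP-D3(BJ)/def2-SVP moves the barrier, counted from the complex of the two partners, by 0.7 kcal/mol: the two values count as about the same; both barriers are in electronic energy in the gas phase. In the third, set against B3LYP-D3(BJ)/def2-SVP, ωB97M-V/def2-TZVP//B3LYP-D3(BJ)/def2-SVP raises the barrier, counted from the complex of the two partners, by 1.6 kcal/mol; both barriers are in electronic energy in the gas phase.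

The barriers themselves come in the same order of levels, with the level of the geometry at the head. With the saddle point and the minima on both sides kept as optimised at B3LYP-D3(BJ)/def2-SVP, the barrier in electronic energy above the complex of the two partners in the gas phase comes to 25.3 kcal/mol at B3LYP-D3(BJ)/def2-SVP, 25.7 kcal/mol at B3LYP/6-31G(d), 27.5 kcal/mol at B3LYP/def2-SVP, 26.3 kcal/mol at M06-2X/6-31G(d), 24.6 kcal/mol at PBE0-D3(BJ)/def2-TZVP and 26.9 kcal/mol at ωB97M-V/def2-TZVP.

Now the reaction energies, again in that order. The calculation assigns the step a reaction energy of -34.8 kcal/mol at B3LYP-D3(BJ)/def2-SVP in the gas phase, in electronic energy, between the minima at the two ends of the path. The two single points that come next give a reaction energy of -35.8 kcal/mol at B3LYP/6-31G(d)//B3LYP-D3(BJ)/def2-SVP in the gas phase, in electronic energy, between the minima at the two ends of the path and a reaction energy of -32.4 kcal/mol at B3LYP/def2-SVP//B3LYP-D3(BJ)/def2-SVP in the gas phase, in electronic energy, between the minima at the two ends of the path. For the third single point, the step carries a reaction energy of -41.8 kcal/mol at M06-2X/6-31G(d)//B3LYP-D3(BJ)/def2-SVP in the gas phase, in electronic energy, between the minima at the two ends of the path. Beside it stands a reaction energy of -42.0 kcal/mol at PBE0-D3(BJ)/def2-TZVP//B3LYP-D3(BJ)/def2-SVP in the gas phase, in electronic energy, between the minima at the two ends of the path. The closing value is a reaction energy of -40.5 kcal/mol at ωB97M-V/def2-TZVP//B3LYP-D3(BJ)/def2-SVP in the gas phase, in electronic energy, between the minima at the two ends of the path.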